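The forecaster could see the drawn structures, the bonds that change and the medium, and it could see no number from the calculation. The reaction as drawn is `NC1N([C@H]2C(N=C(N[C@H]2C=1Cc1ccsc1)N)=O)[C:3](=[O:4])[O:5][C:1]([CH3:8])(C)C>>[C:1](C)(C)=[CH2:8].O=C1[C@@H]2N(C(=C([C@@H]2NC(N)=N1)Cc1ccsc1)N)[C:3]([OH:4])=[O:5]`.

In kind, the step is a loss of isobutene from a tert-butyl carbamate.

What does the drawing itself show? In the reactant C1 carries two methyl groups, the methyl carbon C8 with its H8, and O5. O5 links C1 to the carbonyl carbon C3, which also bears O4 and a ring nitrogen. O4-H8 forms, while C1-O5 and C8-H8 break. C3-O4 becomes single, O5-C3 turns into a double bond, and C1-C8 becomes a double bond.

How high should the barrier be? The forecaster reasoned that C1-O5 would stretch well ahead of the proton transfer. The forecaster pictured an ion-pair-like arrangement with cationic character on C1. The tertiary centre was expected to stabilise that positive charge. The forecaster argued that the nitrogen on C3 would make O4 more basic and lower the barrier a little, but that its lone pair would be partly shared with the ring double bond. The forecaster assumed that the gas phase would offer no help to the separation of charge. The forecaster concluded with a single figure for the barrier.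

Where should H8 stand at the transition state? The forecaster thought that O4 would be basic and that the cationic centre on C1 would activate C8. The forecaster reasoned that the two atoms would share H8 nearly equally. The forecaster expected the two distances to be close, and it guessed a figure for each.

The origin of both geometries and energies is a neural network potential named OrbMol v2. The potential stands in for ωB97M-V/def2-TZVPD. Each electronic energy includes a correction from a small network trained on related steps at the potential's target DFT level.

Counting starts at the minimum at the start of the path, in gas-phase electronic energy.

So how high is the step? The computation yields a 40.7 kcal/mol barrier. The blind guess of 38.0 kcal/mol for the barrier came out 2.7 kcal/mol too low. The reaction as a whole comes with a 16.8 kcal/mol reaction energy from the first minimum to the last, the products staying together as one complex. The barrier is that of one starting conformer.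

What happens to the bond between C1 and O5? The reactant has C1-O5 measuring 1.47 Å at the path's reactant end, and the saddle point has C1-O5 of length 2.26 Å in the transition structure.

How far have the bonds changed at the transition state? The bond orders are Wiberg's, by GFN2-xTB. The carbon-oxygen bonds show C1-O5 with a bond order of 0.14 in the transition state, C3-O4 with a bond order of 1.29 and O5-C3 with a bond order of 1.50. The bond between the two carbons has C1-C8 with a bond order of 1.40. The two bonds to H8 carry C8-H8 with a bond order of 0.51 and O4-H8 with a bond order of 0.30.

And where does H8 stand? On the carbon side, the reactant has C8-H8 of length 1.09 Å at the start of the path, and the optimised saddle point shows C8-H8 measuring 1.27 Å in the transition structure. The guess of 1.30 Å for C8-H8 ended up 0.03 Å too long.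

The oxygen side remains. The product has an O4-H8 distance of 0.98 Å at the path's end, and the transition state has O4-H8 measuring 1.38 Å at the saddle. The forecast of 1.33 Å for O4-H8 turned out 0.05 Å too short. Zero-point energy is left out of the electronic energies, while a hydrogen moves in this step. The drawing leaves out a hydrogen bond from a hydrogen on nitrogen to O4, present at all three points.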